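`C[N+:8]([C-:9](Cl)[CH:7]=[CH2:3])=[CH2:1]>>C[N:8]1[C:9](Cl)=[CH:7][CH2:3][CH2:1]1`

`C[Si](C)(C)[C-:9]([CH:7]=[CH2:3])[N+:8](C)=[CH2:1]>>C[Si](C)(C)[C:9]1=[CH:7][CH2:3][CH2:1][N:8]1C`

The two reactions shown share their class: either one, taken from left to right as drawn, is a 1,5-electrocyclisation of a C-vinyl azomethine ylide.

The chloro member and the trimethylsilyl member share one reacting frame of five atoms, the chain C1, N8, C9, C7, C3. On each left-hand side, the methylene carbon C1 is double-bonded to N8, which carries a methyl group and the positive formal charge. N8 is also bonded to C9, which carries the negative formal charge, and C9 is bonded to C7, which is double-bonded to the terminal methylene carbon C3. The right-hand side of each member is a five-membered ring with one nitrogen atom and no formal charges. The new bond is C1-C3, a single bond between the two ends of the chain. C9-C7 rises to a double bond, N8-C1 drops to a single bond, and C7-C3 drops to a single bond. The group that changes is the one on C9: a chlorine atom in the chloro member, a trimethylsilyl group, attached through silicon, in the trimethylsilyl member. It stands on C9 on both sides, and so on an atom whose bonds change. On the right-hand side, C9 is the ring carbon bonded to N8 and double-bonded to C7. N8 lies between C9 and C1, and C7 lies between C9 and C3.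

A difference of 1.0 kcal/mol or less is too close to call; above that, the lower reaction energy is the more negative or less positive one; structures are not part of the comparison: reactants and products are those optimised at B3LYP-D3(BJ)/def2-SVP for both levels; the four reaction energies are electronic energies, computed for the gas phase; for both members the reaction energy is taken between the reactant and the product, each at its lowest located minimum, right-hand side less left-hand side.

At B3LYP/def2-SVP the chloro member shows a reaction energy of -37.4 kcal/mol, the trimethylsilyl member one of -41.7 kcal/mol: the trimethylsilyl member is lower in reaction energy by 4.3 kcal/mol.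

The reaction energies at B3LYP-D3(BJ)/def2-SVP are -37.5 kcal/mol (the chloro member) and -41.0 kcal/mol (the trimethylsilyl member); the difference comes to 3.5 kcal/mol, and the lower value belongs to the trimethylsilyl member.

The trimethylsilyl member's reaction energy less the chloro member's equals the energy of an exchange on paper, in which the trimethylsilyl member's reaction runs forwards and the chloro member's backwards.

The step from B3LYP/def2-SVP to B3LYP-D3(BJ)/def2-SVP changes the reaction energy of the chloro member by -0.1 kcal/mol and that of the trimethylsilyl member by +0.7 kcal/mol; the difference reads -4.3 kcal/mol at B3LYP/def2-SVP and -3.5 kcal/mol at B3LYP-D3(BJ)/def2-SVP and so changes by 0.8 kcal/mol.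

For this class the count runs over 122 pairs, which draw on 78 reactions: signs aside, the median is 0.6 kcal/mol for a reaction energy's shift and 0.2 kcal/mol for a difference's change, and 0.7 kcal/mol bounds the change in eight pairs out of ten; ranking is possible at B3LYP/def2-SVP for 107 pairs: at B3LYP-D3(BJ)/def2-SVP the ranking comes out the same in 105, opposite in none, too close to call in 2; this pair was itself counted.

Looking ahead to the next pair of this class, the difference at B3LYP/def2-SVP is kept as the estimate at B3LYP-D3(BJ)/def2-SVP, with 0.7 kcal/mol either way covering eight cases out of ten; in 105 of the 107 ranked pairs the lower member stays the same; one reaction energy alone shifts by 0.6 kcal/mol in the median, at least double the 0.2 kcal/mol of a difference; whether either level is right in itself, these counts do not say.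

Held against that rule, this pair's difference changes by 0.8 kcal/mol, outside the rule's 0.7 kcal/mol; at B3LYP/def2-SVP as at B3LYP-D3(BJ)/def2-SVP, the lower reaction energy belongs to the trimethylsilyl member.

How often such an estimate holds was counted on some computed cases of the class; for further cases it may hold less often.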